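Which bonds have to be made and broken in `CC(C)O[C@@H:2]1[CH:7]=[CH:8][CH2:1][S:6]1(=O)=O>>CC(C)O/[CH:2]=[CH:7]/[CH:8]=[CH2:1].O=[S:6]=O`? C2-S6 and C1-S6 break, and no new bond forms between atoms that were apart. C2-C7 rises to a double bond, C8-C1 rises to a double bond, and C7-C8 drops to a single bond. Every one of these changes sits among five atoms: S6 and the four carbons C2, C7, C8 and C1.

What does the starting structure look like? The reactant `CC(C)O[C@@H:2]1[CH:7]=[CH:8][CH2:1][S:6]1(=O)=O` is a five-membered ring, read round as S6, C2, C7, C8, C1 and back to S6. S6 carries two oxygens, each doubly bonded to it. C2 is a stereocentre that bears the isopropoxy group and one hydrogen, C1 is a methylene, and C7 and C8 share the one double bond of the ring.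

What comes out of the ring? Sulfur leaves as sulfur dioxide, `O=S=O`, and keeps both of its oxygens. The four carbons stay linked as an open chain, running from C2 through C7 and C8 to C1: this is the diene `[CH2:1]=[CH:8]/[CH:7]=[CH:2]/OC(C)C`. Its two double bonds stand at the two ends of the chain, whereas the reactant has its one double bond in the middle of that same chain. The diene is drawn trans across C2-C7, with the isopropoxy group on one side and C8 on the other, and C2 is a stereocentre no longer.

Which atoms stand by? The isopropoxy group stays on C2 through its oxygen, and nothing inside that group changes. No hydrogen moves from one atom to another: C1 has two hydrogens on both sides of the arrow, and C2, C7 and C8 have one each. The two carbons that part from S6 differ as drawn, then: C2 bears the isopropoxy group and C1 bears hydrogens alone.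

Each number in a solvent rests on single points at the gas-phase geometries, in electronic energy at B3LYP-D3(BJ)/def2-SVP, and is set against the gas phase; the barrier is counted from the minimum at the reactant end of the path; up to 0.5 kcal/mol counts as about the same.

The calculation finds a barrier of 10.6 kcal/mol in the gas phase.

Acetonitrile lowers the barrier by 0.6 kcal/mol in the conductor-like model and lowers it by 0.8 kcal/mol in SMD.

Toluene lowers the barrier by 0.3 kcal/mol in the conductor-like model and lowers it by 0.5 kcal/mol in SMD: both count as about the same as in the gas phase.

In the conductor-like model the barrier comes out about the same in acetonitrile and in toluene: 0.3 kcal/mol apart.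

The charges are IAO charges.

The labelled atoms as drawn are S6 and the carbons C1, C2, C7 and C8, and at them C2-S6 and C1-S6 break, C2-C7 and C8-C1 rise to double bonds, and C7-C8 drops to a single bond.

Signs aside, the labelled atoms bear 0.39 e less charge at the transition state than at the reactant end of the path.

In every 100 steps computed alike whose labelled atoms bear over 0.10 e less charge, signs aside, at the transition state, acetonitrile in the conductor-like model lowers the barrier in 31, raises it in 33 and leaves it about the same in 36: this step belongs to the 31 with the lower barrier; in SMD acetonitrile lowers this step's barrier. On the same geometries the more reliable ωB97M-V/def2-TZVP gives this step a gas-phase barrier of 23.0 kcal/mol.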